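The bonds to be made and broken, named by their atom labels, are read from the reaction as drawn: `C[N+:5](=[CH2:6])[N-:2]C(=O)c1ccccc1.CS[C:4]#[CH:9]>>CS[C:4]1=[CH:9][N:2](C(=O)c2ccccc2)[N:5](C)[CH2:6]1`. As drawn, from left to right, this step is a 1,3-dipolar cycloaddition of an azomethine imine to an alkyne. The azomethine imine `[CH2:6]=[N+:5](C)[N-:2]C(=O)c1ccccc1` contains a chain of three atoms, C6, N5 and N2. C6 is a methylene end joined by a double bond to N5. N5 bears a methyl group and a positive formal charge. N2 is singly bonded to N5, carries a negative formal charge and bears a benzoyl group through its carbonyl carbon. The alkyne `[CH:9]#[C:4]SC` has a carbon-carbon triple bond, C4-C9, with a methylthio group on C4 and a hydrogen on C9. Two new bonds are required: C6-C4 forms between the methylene end and the sulfur-bearing alkyne carbon, and N2-C9 forms between the acylated nitrogen and the hydrogen-bearing alkyne carbon. No bond is drawn as breaking outright. C6-N5 drops to a single bond, and C4-C9, a triple bond in the alkyne, is a double bond in the product. The product `CS[C:4]1=[CH:9][N:2](C(=O)c2ccccc2)[N:5](C)[CH2:6]1` holds a five-membered ring of C4, C9, N2, N5 and C6. The formal charges of N5 and N2 are absent from this structure. In it the methylthio group stands on a ring alkene carbon, and N2 is an amide nitrogen. The structures are the gas-phase ones throughout, and a solvent model is laid on them in single-point calculations; a barrier is counted from the separated molecules; all barriers rest on electronic energies from B3LYP-D3(BJ)/def2-SVP. In the gas phase this step's barrier is 4.9 kcal/mol; in a conductor-like polarizable continuum model of toluene it is 6.9 kcal/mol; that makes a shift of +2.0 kcal/mol. Taking the 187 counted steps of the class together, the median shift of the barrier is +1.7 kcal/mol; eight of ten lie between +1.0 kcal/mol and +3.0 kcal/mol; this step is one of the counted; it lies within that span. If a further step of this class is in question, add 1.7 kcal/mol to the value in the gas phase, and the result estimates that step's barrier in the conductor-like model of toluene; that estimate has a margin of 1.3 kcal/mol, the farthest that the span runs from its median; what the margin covers is the shift's spread among the counted steps, not a model's error; with 1.3 kcal/mol of margin on 1.7 kcal/mol, eight cases of ten share the sign of the shift, while its size runs from +1.0 kcal/mol to +3.0 kcal/mol. Worked through for this step, 4.9 kcal/mol plus 1.7 kcal/mol equals 6.6 kcal/mol; computed in the conductor-like model of toluene, the barrier is 6.9 kcal/mol; the gap, 0.3 kcal/mol, lies inside the margin; without the 1.7 kcal/mol of the rule the gap is 2.0 kcal/mol.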